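Question: for the rearrangement `O[C:8]([O:7][C:1]#[N:5])=[CH2:2]>>O[C:8](=[O:7])[CH2:2][N+:5]#[C-:1]`, how high is the barrier, how long are the two changing bonds at the saddle point, and where does the transition state lie between the two sides?

The forecaster pictured the step as a shift of the cyano group from oxygen to carbon within one cyclic transition state. It reasoned that O7-C1 would lengthen while N5 closed onto C2. In the forecaster's view the hydroxyl group on C8 would support the developing carbonyl. The forecaster thought that a ring of this size would be awkward and that the triple bond would have to bend. It reasoned that the product would be a poorer arrangement than a nitrile, but it expected the change from an enol cyanate to a carbonyl compound to pull the reaction forward. The forecaster concluded that the barrier should stand above those of shifts through roomier rings, and that it should not be prohibitive. For the geometry, the forecaster expected the new bond to be long at the saddle point and the breaking bond to be clearly stretched. The forecaster judged that both changes would have come about equally far, so it expected a central transition state.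

What can be read off the drawn structures is this. In the reactant `O[C:8]([O:7][C:1]#[N:5])=[CH2:2]` the cyano carbon C1 is bonded to O7, O7 to C8, and C8 carries the hydroxyl group and a double bond to the methylene carbon C2. In the product `O[C:8](=[O:7])[CH2:2][N+:5]#[C-:1]` the methylene carbon is bonded to N5, and C1 is terminal with a formal negative charge beside a formally positive N5. So C2-N5 forms and O7-C1 breaks. C8-O7 rises to a double bond, and C8-C2 drops to a single bond. The reacting atoms C2, C8, O7, C1 and N5 make a ring of five at the transition state.

On geometry, the calculation gives 1.92 Å for C2-N5 and 1.42 Å for O7-C1 at the transition state. A word on terms: by bond order is meant the Wiberg bond order in the IAO basis, by charge the IAO charge, at B3LYP-D3(BJ)/def2-SVP on the data set's geometries. The calculation finds a C2-N5 bond order of 0.54 at the transition state and an O7-C1 bond order of 0.95. On how far each has come: C2-N5 stands at 52% of its change in bond order, and O7-C1 stands at 17% of its change in bond order. Contrary to the forecaster's guess that both would have come about equally far, C2-N5 is well ahead of O7-C1. Over both, on average the two forming and breaking bonds stand at 35% of their change in bond order. The two bonds of the backbone show a C8-O7 bond order of 1.18 and a C8-C2 bond order of 1.32.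

Now the energies, with their convention: the level is B3LYP-D3/TZVP in the gas phase and the energies are given in electronic energy, unless something else is named; a barrier is counted from the reactant as the data set optimised it on its own. Bond orders and charges are ours, at B3LYP-D3(BJ)/def2-SVP on the geometries of the RGD1 data set; the energies are that set's own, at B3LYP-D3/TZVP; the set assigned the saddle point to this reaction with a trained classifier, and it reports no path followed from it at a DFT level. The calculation gives a 56.3 kcal/mol barrier in electronic energy at B3LYP-D3/TZVP in the gas phase (above the reactant as the data set optimised it on its own). Between the two sides it gives a reaction energy of -23.2 kcal/mol in electronic energy at B3LYP-D3/TZVP in the gas phase (between the molecules of the two sides, each as the data set optimised it on its own). For the back reaction it gives a reverse barrier in electronic energy at B3LYP-D3/TZVP in the gas phase (above the product as the data set optimised it on its own) that comes to 79.5 kcal/mol.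

The verdicts, item by item. On the barrier: the blind forecast of 37.0 kcal/mol for the barrier in electronic energy at B3LYP-D3/TZVP in the gas phase (above the reactant as the data set optimised it on its own) was 19.3 kcal/mol too low. On the forming bond: the blind forecast of 2.05 Å for C2-N5 at the transition state was 0.13 Å too long, which counts as a hit. On the breaking bond: the forecast of 1.85 Å for O7-C1 was 0.43 Å too long. On the position of the saddle point: the blind forecast that the transition state would be central does not hold: this is an early transition state.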